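A: Take `C[C@H:8]([CH:9]=[CH2:2])[O:4][C:3](C)=[CH2:5]>>C/[CH:8]=[CH:9]/[CH2:2][CH2:5][C:3](C)=[O:4]`: C5-C2 has to form and O4-C8 has to break.

B: What joins those four atoms in the reactant?

A: O4 is the ether oxygen, bonded to C8 on one side and to C3 on the other. C3 carries a methyl group and a double bond to the methylene end C5. C8 carries a methyl group, a hydrogen and C9, and C9 is double-bonded to the methylene end C2.

B: So the reacting atoms make one chain?

A: Yes: C5, C3, O4, C8, C9 and C2 stand in a row of six atoms, with a double bond at each end. C5 and C2 are the two termini, so the bond that forms links the ends of the chain, and the bond that breaks lies at its middle.

B: What becomes of the two double bonds?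

A: C5-C3 drops to a single bond and C9-C2 drops to a single bond. C3-O4 rises to a double bond, and C8-C9 rises to a double bond.

B: What does the product look like?

A: It is a ketone: C3 carries O4 as its carbonyl oxygen, keeps its methyl group, and is tied through C5 and C2 to C9. The C8-C9 double bond is drawn trans, with the methyl group on C8. C8, a stereocentre in the reactant, is a plain alkene carbon in the product.

B: Any charges in the drawings?

A: None: reactant and product are neutral, with no formal charge on any atom.

B: And the ring of the reacting atoms?

A: Neither drawn structure has a ring. At the saddle point the reacting atoms form a ring of six atoms, in a boat shape.

B: How high is the path to that saddle point?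

A: Energies are electronic, at B3LYP-D3(BJ)/def2-SVP; the barrier is counted from the minimum at the reactant end of the path; each number in a solvent rests on single points at the gas-phase geometries and is set against the gas phase; 0.5 kcal/mol or less counts as about the same. The calculation finds a barrier of 27.4 kcal/mol in the gas phase.

B: The conductor-like model lowers the barrier by 1.3 kcal/mol in acetonitrile and lowers it by 0.7 kcal/mol in toluene.

A: SMD lowers the barrier by 1.1 kcal/mol in acetonitrile and lowers it by 0.8 kcal/mol in toluene.

B: Which of the two continuum models is used, the conductor-like one or SMD, moves the barrier by no more than 0.5 kcal/mol for either solvent.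

A: Charges are IAO charges. The labelled atoms are the chain C2, C9, C8, O4, C3 and C5 as drawn in the reactant; at them C5-C2 forms, O4-C8 breaks, C3-O4 and C8-C9 rise to double bonds, and C5-C3 and C9-C2 drop to single bonds.

B: At the transition state the labelled atoms bear about as much charge, signs aside, as at the reactant end of the path. In every 100 steps computed alike whose labelled atoms bear about as much charge, signs aside, at the transition state, acetonitrile in the conductor-like model lowers the barrier in 51, raises it in 16 and leaves it about the same in 33: this step belongs to the 51 with the lower barrier; in SMD acetonitrile lowers this step's barrier.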